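In `[N-:1]=[N+:5]=[O:6].C[C:3]#[C:7]c1ccccc1F>>C[c:3]1[o:6][n:5][n:1][c:7]1-c1ccccc1F` the bonds to make are O6-C3 and N1-C7, and none is drawn breaking outright. The step drawn here, read from left to right, is a 1,3-dipolar cycloaddition of nitrous oxide to an alkyne.

Start with nitrous oxide: a chain of three atoms, N1 bonded to N5 and N5 bonded to O6, both links drawn double, with a formal minus charge on N1 and a formal plus charge on N5. N1 and O6 are the two ends of that chain, and they are the atoms that react. The other molecule is an internal alkyne with the triple bond C3-C7. C3 carries a methyl group. C7 carries a benzene ring, with a fluorine on the ring carbon next to the one bonded to C7. New in the product is a five-membered ring, closed by O6-C3 and N1-C7 and free of formal charges: C3 now bears O6 and the methyl group, C7 bears N1 and the fluorinated benzene ring. C3-C7, drawn triple in the alkyne, is a ring bond there, as are O6-N5 and N5-N1.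

Geometries from B3LYP-D3(BJ)/def2-SVP; on them electronic energies in the gas phase, barriers from the separated molecules. Between M06-2X/def2-TZVP and ωB97M-V/def2-TZVP this step's barrier moves by -3.7 kcal/mol: from 33.9 kcal/mol to 30.2 kcal/mol. Computed alike, 119 steps of its class show a median move of -3.2 kcal/mol; between -3.5 kcal/mol and -3.0 kcal/mol fall eight of ten moves: this step lies under the lower end of that span. The class's median added to the barrier at M06-2X/def2-TZVP estimates the barrier at ωB97M-V/def2-TZVP for a next step computed alike, 0.3 kcal/mol being the allowance: among the steps counted the allowance covered eight of ten or more. By themselves this step's two barriers differ by 3.7 kcal/mol; adding the median gives 30.7 kcal/mol and leaves 0.5 kcal/mol: outside the allowance. This step belongs to the 119 steps counted.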